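`CC(C)[N:3]1[C:4](=[O:2])[C:6](=O)[CH:8]=[C:9]1c1ccccc1`

The five-membered ring of the reactant holds N3, C4, C6, C8 and C9. N3 carries an isopropyl group and is bonded to C4, which bears the carbonyl oxygen O2. C4 is joined directly to C6, a second carbonyl carbon, so two carbonyl groups sit next to each other in the ring. C8 is double-bonded to C9, and C9 carries a phenyl group and closes the ring back to N3. The reaction as drawn is `CC(C)[N:3]1[C:4](=[O:2])[C:6](=O)[CH:8]=[C:9]1c1ccccc1>>CC(C)/[N:3]=[C:9](\c1ccccc1)[CH:8]=[C:6]=O.[C-:4]#[O+:2]`. The step drawn here, read from left to right, is a loss of carbon monoxide from a pyrrole-2,3-dione to an imidoylketene. Two bonds break, N3-C4 and C4-C6, and C4 leaves the ring with O2 as carbon monoxide. In the open chain that remains, N3-C9 rises to a double bond, C8-C9 drops to a single bond, and C6-C8 rises to a double bond; in the carbon monoxide, C4-O2 rises to a triple bond.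

The forecaster reasoned that C4-C6 would be the weaker of the two breaking bonds because it joined two carbonyl carbons. The forecaster argued that N3-C4 would stay intact longer as an amide bond with partial double-bond character. It concluded that C4-C6 would stretch first and that N3-C4 would break later. The forecaster expected the transition state to lie beyond the midpoint of the path. It reasoned that the imine and the ketene would need to be substantially formed before the second bond let go. It argued that this second cleavage would come on the far side of the single transition state, and it concluded that the path would show two distinct stages. The forecaster also judged the height of the barrier from the structures alone.

The calculation now takes over. Energies are given in electronic energy at B3LYP-D3(BJ)/def2-SVP in the gas phase, unless something else is named, and a barrier is counted from the minimum at the reactant end of the path. Likewise, by bond order is meant the Wiberg bond order in the IAO basis, by charge the IAO charge. The two bonds on C4 are the ones to follow: at 50% of the stretch of the path in which the bonds change the electronic energy at B3LYP-D3(BJ)/def2-SVP in the gas phase is 44.6 kcal/mol above the minimum at the reactant end of the path, with N3-C4 at 2.06 Å (bond order 0.36), C4-C6 at 2.17 Å (0.32).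

Where does the transition state lie? The transition state comes at 55% of the stretch of the path in which the bonds change. The blind forecast that the transition state would be late holds: judged by how far the bond changes have come at the transition state, 72% on average (under 40% early, over 60% late), the transition state is late; the per cent of the stretch says where it lies on the way, which is another measure.

Do the two bonds on C4 change together or one after the other? The blind forecast that C4-C6 would change before N3-C4 along the path has the half-change points leaning against it: they put N3-C4 ahead, though the lead is not wide enough on every measure for a firm call. N3-C4 is half changed at 35% of the stretch of the path in which the bonds change, and C4-C6 is half changed at 41% of that stretch.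

Next, the shape of the path. The blind forecast that the path would run in two stages does not hold: the path has a single stage.

How high is the transition state? The calculation gives a 43.2 kcal/mol barrier in electronic energy above the minimum at the reactant end of the path at ωB97M-V/def2-TZVP//B3LYP-D3(BJ)/def2-SVP in the gas phase. Beside it stands a 44.8 kcal/mol barrier in electronic energy above the minimum at the reactant end of the path at B3LYP-D3(BJ)/def2-SVP in the gas phase. The blind forecast of 33.0 kcal/mol for the barrier in electronic energy above the minimum at the reactant end of the path at B3LYP-D3(BJ)/def2-SVP in the gas phase came out 11.8 kcal/mol too low.

C4 stays the atom to follow: at 99% of the stretch of the path in which the bonds change the electronic energy at B3LYP-D3(BJ)/def2-SVP in the gas phase is 40.9 kcal/mol above the minimum at the reactant end of the path, with N3-C4 at 2.56 Å (bond order 0.10), C4-C6 at 2.82 Å (0.03). At 99% of that stretch the path is not yet at its end: the energy there lies 3.7 kcal/mol above the minimum at the product end of the path. The step has a reaction energy of 37.2 kcal/mol in electronic energy between the minima at the two ends of the path at B3LYP-D3(BJ)/def2-SVP in the gas phase. This step's reaction energy is better taken from ωB97M-V/def2-TZVP, which on the same geometries gives +28.1 kcal/mol.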